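Look at `CC(C)[C:4]#[N+:2][CH-:9]/[CH:1]=[N:6]/C>>CC(C)[c:4]1[n:6](C)[cH:1][cH:9][n:2]1` and start with the two atoms that meet: C4 carries an isopropyl group, and N6 carries a methyl group. As drawn, from left to right, this step is a ring closure of a C-imidoyl nitrile ylide to an imidazole. What else can you read off the reactant? C4 is triple-bonded to N2, which bears the formal positive charge. N2 is joined to C9, which bears one hydrogen and the formal negative charge. C9 is joined to C1, which bears one hydrogen and is double-bonded to N6. Which bond is new? C4-N6 forms, and that closes a five-membered ring. As you redraw it, C4-N2 goes from a triple to a double bond, C1-N6 drops to a single bond, and C9-C1 rises to a double bond. In the product, both formal charges are gone, and N6 has three carbon neighbours: its methyl carbon, C1 and C4. On geometries from B3LYP-D3(BJ)/def2-SVP throughout: electronic energies in the gas phase, with barriers from the reactant at its lowest located minimum. This step's barrier is 2.5 kcal/mol at M06-2X/def2-TZVP and 0.9 kcal/mol at ωB97M-V/def2-TZVP: it moves by -1.6 kcal/mol. In its class the 77 steps computed alike have a median move of -1.3 kcal/mol; eight of ten moves range from -1.8 kcal/mol to +0.8 kcal/mol: this step lies inside that span. Here the allowance outweighs the class's median move, -1.3 kcal/mol; the class's median added to the barrier at M06-2X/def2-TZVP estimates the barrier at ωB97M-V/def2-TZVP for a next step computed alike, 2.1 kcal/mol being the allowance: among the steps counted the allowance covered eight of ten or more. Left as it stands, this step's 2.5 kcal/mol at M06-2X/def2-TZVP lies 1.6 kcal/mol from its barrier at ωB97M-V/def2-TZVP; the median puts the sum at 1.2 kcal/mol, a distance of 0.3 kcal/mol: within the allowance. This step is itself among the 77 steps counted.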